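Let me look at the drawing first. `C[N:1]([CH2:6][CH:9]=[CH2:2])[C:7](C(=O)C(F)(F)F)=[CH2:4]>>C/[N:1]=[C:7](/C(=O)C(F)(F)F)[CH2:4][CH2:2][CH:9]=[CH2:6]` N1 carries a methyl group and the allyl chain C6, C9, C2. Next to N1 sits C7, which holds a trifluoroacetyl group and is double-bonded to the methylene end C4. I read off the changes. C4-C2 forms. N1-C6 breaks. C7-N1 rises to a double bond, and so does C6-C9. C4-C7 drops to a single bond, and so does C9-C2. The reacting atoms form a ring of six atoms, and at the transition state that ring is a boat.

The step drawn here, read from left to right, is a Claisen-type [3,3]-sigmatropic rearrangement of an allyl vinyl or allyl aryl ether, sulfide or amine.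

What would one expect from these structures? The forecaster mistakenly reasoned that the nitrogen lone pair would be conjugated into the carbonyl and so stabilise the reactant; with N1 and the carbonyl both on C7, the lone pair can reach C4 but not the carbonyl. It reasoned that the trifluoroacetyl group would also drain electron density from C4. It expected that to raise the barrier above that of a plain allyl enamine. The forecaster expected the boat to lie above the corresponding chair. The forecaster concluded that the barrier would carry both penalties.

For the far end of the step, the forecaster reasoned that the strong carbon-nitrogen double bond and the new carbon-carbon single bond should make the step run downhill. From its mistaken premise about the lone pair, it expected the loss of a supposed push-pull stabilisation to trim that gain. It concluded that the step would still run downhill.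

Now I need an energy. The level is ωB97M-V/def2-TZVP//B3LYP-D3(BJ)/def2-SVP in the gas phase and the energies are given in electronic energy, unless something else is named; a barrier is counted from the reactant at its lowest located minimum.

How high is the climb? The calculation gives a 44.0 kcal/mol barrier in electronic energy above the reactant at its lowest located minimum at ωB97M-V/def2-TZVP//B3LYP-D3(BJ)/def2-SVP in the gas phase. The blind forecast of 38.0 kcal/mol for the barrier in electronic energy above the reactant at its lowest located minimum at ωB97M-V/def2-TZVP//B3LYP-D3(BJ)/def2-SVP in the gas phase was 6.0 kcal/mol too low.

From where do I count? The minimum at the reactant end of the path is a starting point of its own. Counted from it, the same saddle point carries a 41.9 kcal/mol barrier in electronic energy above the minimum at the reactant end of the path at ωB97M-V/def2-TZVP//B3LYP-D3(BJ)/def2-SVP in the gas phase.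

Now I keep the geometries and change the level. On the geometries optimised at B3LYP-D3(BJ)/def2-SVP, the saddle point's and those of the minima on both sides, the barrier in electronic energy above the reactant at its lowest located minimum in the gas phase comes to 39.4 kcal/mol at B3LYP-D3(BJ)/def2-SVP, 39.2 kcal/mol at B3LYP/6-31G(d), 37.0 kcal/mol at B3LYP-D3(BJ)/def2-TZVP, 43.1 kcal/mol at PBE0-D3(BJ)/def2-SVP and 44.0 kcal/mol at ωB97M-V/def2-TZVP.

I take the moves one at a time. To start, going from B3LYP-D3(BJ)/def2-SVP to B3LYP/6-31G(d)//B3LYP-D3(BJ)/def2-SVP, in electronic energy in the gas phase, moves the barrier, counted from the reactant at its lowest located minimum, by 0.2 kcal/mol, which counts as about the same. Next, going from B3LYP-D3(BJ)/def2-SVP to B3LYP-D3(BJ)/def2-TZVP//B3LYP-D3(BJ)/def2-SVP, in electronic energy in the gas phase, lowers the barrier, counted from the reactant at its lowest located minimum, by 2.4 kcal/mol. Then going from B3LYP-D3(BJ)/def2-SVP to PBE0-D3(BJ)/def2-SVP//B3LYP-D3(BJ)/def2-SVP, in electronic energy in the gas phase, raises the barrier, counted from the reactant at its lowest located minimum, by 3.7 kcal/mol.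

Last comes the medium. One solvent, two models: going from the gas phase to a conductor-like polarizable continuum model of toluene at B3LYP-D3(BJ)/def2-SVP, in electronic energy, moves the barrier, counted from the reactant at its lowest located minimum, by 0.9 kcal/mol, which counts as about the same, and going from the gas phase to the SMD (solvation model based on density) continuum model of toluene at B3LYP-D3(BJ)/def2-SVP, in electronic energy, moves the barrier, counted from the reactant at its lowest located minimum, by 0.8 kcal/mol, which counts as about the same. Then the other solvent, again two models: going from the gas phase to a conductor-like polarizable continuum model of acetonitrile at B3LYP-D3(BJ)/def2-SVP, in electronic energy, lowers the barrier, counted from the reactant at its lowest located minimum, by 1.7 kcal/mol, and going from the gas phase to the SMD (solvation model based on density) continuum model of acetonitrile at B3LYP-D3(BJ)/def2-SVP, in electronic energy, lowers the barrier, counted from the reactant at its lowest located minimum, by 1.8 kcal/mol.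

Where does the step lead? The path shows a reaction energy of -9.7 kcal/mol in electronic energy between the minima at the two ends of the path at B3LYP-D3(BJ)/def2-SVP in the gas phase. It also carries a reaction energy of -11.2 kcal/mol in electronic energy between the minima at the two ends of the path at ωB97M-V/def2-TZVP//B3LYP-D3(BJ)/def2-SVP in the gas phase. The two sides have a reaction energy of -9.1 kcal/mol in electronic energy between the separate, relaxed molecules of the two sides at ωB97M-V/def2-TZVP//B3LYP-D3(BJ)/def2-SVP in the gas phase. The blind forecast of -10.0 kcal/mol for the reaction energy in electronic energy between the separate, relaxed molecules of the two sides at ωB97M-V/def2-TZVP//B3LYP-D3(BJ)/def2-SVP in the gas phase was 0.9 kcal/mol too low, which counts as a hit.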